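`C/[CH:9]=[CH:6]/[CH2:7][CH2:3]/[CH:5]=[CH:2]/c1cccc(F)c1`

Exam question: what becomes of the barrier of one step when its saddle point and the minima on both sides, optimised at one level of theory, are taken to other levels?

The ring in which the bonds change runs through C9, C6, C7, C3, C5 and C2 in the step `C/[CH:9]=[CH:6]/[CH2:7][CH2:3]/[CH:5]=[CH:2]/c1cccc(F)c1>>C[C@@H:9]([CH:6]=[CH2:7])[C@@H:2](c1cccc(F)c1)[CH:5]=[CH2:3]`; at the saddle point these six atoms lie in a chair. The step drawn here, read from left to right, is a Cope rearrangement.

In the reactant, C9 carries the methyl group and is double-bonded to C6, and C2 carries the fluorophenyl group and is double-bonded to C5. C7 and C3 are the two methylene carbons between these double bonds, joined by C7-C3. The new bond C9-C2 forms and C7-C3 breaks; C6-C7 and C3-C5 each rise to a double bond, and C9-C6 and C5-C2 each drop to a single bond. In the product, C9 keeps the methyl group, C2 keeps the fluorophenyl group, and C7 and C3 are methylene ends.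

The saddle point and both minima were optimised at B3LYP-D3(BJ)/def2-SVP, and each of the other four levels is a single point on those structures. Throughout, the setting, unless another is named: electronic energy, B3LYP-D3(BJ)/def2-SVP, the gas phase, with a barrier measured from the reactant at its lowest located minimum. What does each of the other levels do to the barrier, in which direction and by how much? And how high is the barrier at each level?

Taking the levels one at a time, the calculation shows that going from B3LYP-D3(BJ)/def2-SVP to M06-2X/6-31G(d)//B3LYP-D3(BJ)/def2-SVP, in electronic energy in the gas phase, raises the barrier, counted from the reactant at its lowest located minimum, by 4.1 kcal/mol. With the basis set of the optimisation kept, going from B3LYP-D3(BJ)/def2-SVP to PBE0-D3(BJ)/def2-SVP//B3LYP-D3(BJ)/def2-SVP, in electronic energy in the gas phase, raises the barrier, counted from the reactant at its lowest located minimum, by 2.7 kcal/mol. The basis set is then exchanged, and going from B3LYP-D3(BJ)/def2-SVP to PBE0-D3(BJ)/def2-TZVP//B3LYP-D3(BJ)/def2-SVP, in electronic energy in the gas phase, raises the barrier, counted from the reactant at its lowest located minimum, by 1.9 kcal/mol. The remaining level brings another functional on that second basis set, and going from B3LYP-D3(BJ)/def2-SVP to ωB97X-D/def2-TZVP//B3LYP-D3(BJ)/def2-SVP, in electronic energy in the gas phase, raises the barrier, counted from the reactant at its lowest located minimum, by 6.4 kcal/mol.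

How high, then, is the barrier at each level? Keeping the structures of the saddle point and of the minima on both sides as B3LYP-D3(BJ)/def2-SVP gave them, the barrier in electronic energy above the reactant at its lowest located minimum in the gas phase is 33.8 kcal/mol at B3LYP-D3(BJ)/def2-SVP, 37.9 kcal/mol at M06-2X/6-31G(d), 36.5 kcal/mol at PBE0-D3(BJ)/def2-SVP, 35.7 kcal/mol at PBE0-D3(BJ)/def2-TZVP and 40.2 kcal/mol at ωB97X-D/def2-TZVP.

Now the reaction energies, in the same order of levels. The level of the optimisation gives an 8.2 kcal/mol reaction energy between the reactant and the product, each at its lowest located minimum, in electronic energy at B3LYP-D3(BJ)/def2-SVP in the gas phase. The first single point comes to a 7.1 kcal/mol reaction energy between the reactant and the product, each at its lowest located minimum, in electronic energy at M06-2X/6-31G(d)//B3LYP-D3(BJ)/def2-SVP in the gas phase. The second single point has an 8.5 kcal/mol reaction energy between the reactant and the product, each at its lowest located minimum, in electronic energy at PBE0-D3(BJ)/def2-SVP//B3LYP-D3(BJ)/def2-SVP in the gas phase. The third single point has an 8.1 kcal/mol reaction energy between the reactant and the product, each at its lowest located minimum, in electronic energy at PBE0-D3(BJ)/def2-TZVP//B3LYP-D3(BJ)/def2-SVP in the gas phase. The fourth single point stands at a 6.4 kcal/mol reaction energy between the reactant and the product, each at its lowest located minimum, in electronic energy at ωB97X-D/def2-TZVP//B3LYP-D3(BJ)/def2-SVP in the gas phase.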